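At the reactant end of the path stand two partners. In `C[C:9](C)=[O+:8][O-:7]`, C9 carries two methyl groups and a double bond to O8; O8 bears a formal positive charge and is joined to O7, which bears a formal negative charge. In `c1coc(C[NH2:3])c1`, N3 carries two hydrogens, H3 among them, and a methylene group that links it to a five-membered ring holding one oxygen atom.

The reaction as drawn is `C[C:9](C)=[O+:8][O-:7].c1coc(C[NH2:3])c1>>C[C:9](C)([O:8][OH:7])[NH:3]Cc1ccco1`. As drawn, from left to right, this step is an addition of an N-H bond across a carbonyl oxide.

Reading the two sides against each other, C9-N3 forms, O7-H3 forms and N3-H3 breaks, while C9-O8 drops to a single bond. Two bonds form and one breaks. On the right, C9 holds four single bonds: two to methyl groups, one to N3 and one to O8. The chain runs on from O8 to O7 and ends in H3, and N3 keeps its methylene group and one hydrogen. The drawing leaves open where the transition state lies and in what order the bonds change.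

By bond order is meant the Wiberg bond order in the IAO basis. Here the level is B3LYP-D3(BJ)/def2-SVP in the gas phase, energies are told in electronic energy and a barrier is measured from the complex of the two partners, save where something else is named.

The bonds to read along the path are C9-N3, O7-H3 and N3-H3, and the calculation follows them from point to point. 25% of the way along the stretch of the path in which the bonds change, the electronic energy at B3LYP-D3(BJ)/def2-SVP in the gas phase lies 5.6 kcal/mol above the complex of the two partners; C9-N3 measures 2.11 Å (bond order 0.31), O7-H3 measures 1.86 Å (0.10), N3-H3 measures 1.04 Å (0.81).

Where on the path does the transition state lie? The transition state comes at 27% of the stretch of the path in which the bonds change.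

How far have the changing bonds come at that point? The three forming and breaking bonds have made 15% of their change in bond order at the transition state, on average: by that measure (under 40% early, over 60% late) it is early; where it lies on the way, in per cent of the stretch, is another measure. The calculation puts the climb to it at a 5.5 kcal/mol barrier at B3LYP-D3(BJ)/def2-SVP in the gas phase, in electronic energy, above the complex of the two partners. Beside it stands a 4.6 kcal/mol barrier at ωB97M-V/def2-TZVP//B3LYP-D3(BJ)/def2-SVP in the gas phase, in electronic energy, above the complex of the two partners.

The path has a single stage. Within it, do the three bonds change together, or one after the other? Along the path C9-N3 changes before N3-H3. Along the path O7-H3 lags behind C9-N3, and along the path O7-H3 and N3-H3 change together. In figures, C9-N3 reaches half of its change at 45% of the stretch of the path in which the bonds change, and N3-H3 reaches half of its change at 71% of that stretch.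

The atom to watch next is H3, with its bonds to N3 and O7. 97% of the way along the stretch of the path in which the bonds change, the electronic energy at B3LYP-D3(BJ)/def2-SVP in the gas phase lies 24.1 kcal/mol below the complex of the two partners; C9-N3 measures 1.50 Å (bond order 0.96), O7-H3 measures 1.00 Å (0.74), N3-H3 measures 1.73 Å (0.13).

The path goes on beyond the point at 97% of that stretch: the energy there is still 5.1 kcal/mol above the minimum at the product end of the path. The step as a whole carries a reaction energy of -29.2 kcal/mol at B3LYP-D3(BJ)/def2-SVP in the gas phase, in electronic energy, between the minima at the two ends of the path.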